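`O=[C:2]1[CH2:8][C@@:5](c2ccccc2)(c2ccc(Br)cc2)[O:9]1>>O=[C:2]=[O:9].Brc1ccc([C:5](c2ccccc2)=[CH2:8])cc1`

`O=[C:2]1[CH2:8][C@:5](c2ccccc2)(c2ccncc2)[O:9]1>>O=[C:2]=[O:9].c1ccc([C:5](c2ccncc2)=[CH2:8])cc1`

As drawn, from left to right, either reaction is a loss of carbon dioxide from a beta-lactone ([2+2] cycloreversion to an alkene).

The same four-membered ring stands in both reactants. Around this ring, the carbonyl carbon C2 is bonded to the methylene carbon C8, C8 to C5, C5 to the ring oxygen O9, and O9 back to C2. C2 also carries a carbonyl oxygen outside the ring, and C5 carries two aromatic rings and no hydrogen. One of these rings is a plain phenyl group in both reactions. In the 4-bromophenyl member and the 4-pyridyl member alike, two bonds break, C8-C2 and C5-O9, and no bond forms between atoms that were previously unbonded. The ring is thereby cut into two pieces of two ring atoms each. O9-C2 rises to a double bond, and C8-C5 rises to a double bond. The one group that is changed is the other aromatic ring on C5. In the 4-bromophenyl member, it is a benzene ring with bromine at the position opposite its bond to C5. In the 4-pyridyl member, it is a pyridine ring with its nitrogen at that same opposite position. This group is bonded directly to C5, a reacting atom and one end of the breaking bond C5-O9. Both reactions give carbon dioxide, built from C2, O9 and the carbonyl oxygen. The second product of each is an alkene with a methylene end at C8 and, on C5, the phenyl group and the member's own 4-bromophenyl or 4-pyridyl group.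

Both members' barriers are counted from the reactant at its lowest located minimum; no structure is optimised anew for either level: the geometries are those of B3LYP-D3(BJ)/def2-SVP; at 1.0 kcal/mol or less a gap counts as too close to call; the kind of energy and the medium stay the same throughout: electronic energy, in the gas phase.

At B3LYP-D3(BJ)/def2-SVP, the 4-bromophenyl member has a barrier of 27.2 kcal/mol and the 4-pyridyl member one of 29.2 kcal/mol; the 4-bromophenyl member's is the lower by 2.0 kcal/mol.

At B3LYP-D3(BJ)/def2-TZVP one finds a barrier of 23.3 kcal/mol for the 4-bromophenyl member and of 25.4 kcal/mol for the 4-pyridyl member; between the two lies a gap of 2.1 kcal/mol, the 4-bromophenyl member being the lower.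

The barriers move by -3.9 kcal/mol for the 4-bromophenyl member and by -3.8 kcal/mol for the 4-pyridyl member between B3LYP-D3(BJ)/def2-SVP and B3LYP-D3(BJ)/def2-TZVP; the gap, the 4-pyridyl member's barrier less the 4-bromophenyl member's, goes from +2.0 kcal/mol to +2.1 kcal/mol: a move of 0.1 kcal/mol.

With 196 pairs of 106 reactions of this class counted, a single barrier moves by a median of 3.4 kcal/mol, the gap of a pair by a median of 0.5 kcal/mol, signs left aside; eight of ten gaps keep within 1.0 kcal/mol; the order that is called at B3LYP-D3(BJ)/def2-SVP, in 151 pairs, stands at B3LYP-D3(BJ)/def2-TZVP in 140, is turned round in none and is too close to call in 11; this pair is among those counted.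

Where a further pair of the class comes in, take the gap at B3LYP-D3(BJ)/def2-SVP as the estimate of the gap at B3LYP-D3(BJ)/def2-TZVP, usually to within 1.0 kcal/mol; the barriers themselves move at least twice as far: 3.4 kcal/mol in the median against 0.5 kcal/mol; the 1.0 kcal/mol comes from the spread of the gaps' moves and holds nothing of the error of either level.

Worked on this pair: a move of 0.1 kcal/mol, within the 1.0 kcal/mol that eight of ten keep; and the order stands: the lower barrier is the 4-bromophenyl member's at B3LYP-D3(BJ)/def2-SVP and at B3LYP-D3(BJ)/def2-TZVP.

How often such an estimate holds was counted on some computed cases of the class; for further cases it may hold less often.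

With the geometries unchanged, a better level, ωB97M-V/def2-TZVP, gives barriers of 34.8 kcal/mol for the 4-bromophenyl member and 36.8 kcal/mol for the 4-pyridyl member.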